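Which groups sit on the reacting atoms of `CC(=O)[C:1]#[N+:2][O-:3].COB(OC)[C:4]#[CH:9]>>COB(OC)[c:4]1[c:1](C(C)=O)[n:2][o:3][cH:9]1`? In `CC(=O)[C:1]#[N+:2][O-:3]`, C1 carries an acetyl group: the carbonyl carbon of that group is bonded directly to C1 and bears a methyl group. C1 is triply bonded to N2, N2 bears the formal positive charge and is singly bonded to O3, and O3 bears the formal negative charge. N2 and O3 carry no other group. In `[CH:9]#[C:4]B(OC)OC`, C4 and C9 are joined by a triple bond. C4 carries a boron atom, and that boron bears two methoxy groups. C9 carries a single hydrogen.

The step drawn here, read from left to right, is a 1,3-dipolar cycloaddition of a nitrile oxide to an alkyne.

Which new bonds does the product need? Two of them. C1-C4 forms and joins the carbon with the acetyl group to the carbon with the boron. O3-C9 forms and joins the oxygen to the carbon with the hydrogen. No bond breaks as drawn.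

What becomes of the bonds already present? C1-N2, N2-O3 and C4-C9 all link the same atoms in the product. C1-N2 and C4-C9 are triple bonds on the left of the arrow and ring bonds on the right. The formal charges on N2 and O3 are gone from the product.

What does the product look like? `COB(OC)[c:4]1[cH:9][o:3][n:2][c:1]1C(C)=O` has one ring of five atoms, which runs from C1 through N2, O3, C9 and C4 back to C1. Each substituent stays on its atom: the acetyl group on C1, the dimethoxyboryl group on C4 and the hydrogen on C9. N2 and O3 carry no substituent. The acetyl group and the dimethoxyboryl group now stand on neighbouring ring atoms, joined through the new bond C1-C4.

What connects the two sides of the arrow? At the saddle point the reacting atoms C1, N2, O3, C9 and C4 form a ring of five atoms, with C1-C4 and O3-C9 as the two links between the partners. A path was followed from that saddle point down to both ends, the reactant side and the product side.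

A bond's progress is the share made of its change in Wiberg bond order from end to end of the path; the energies, electronic, in the gas phase, at B3LYP-D3(BJ)/def2-SVP, count from the complex of the two partners.

This step's barrier is 13.2 kcal/mol and its reaction energy -72.3 kcal/mol.

The saddle point has C1-C4 at 2.24 Å (bond order 0.23) and O3-C9 at 2.45 Å (bond order 0.17).

There the two forming bonds have come 17% of their way on the mean; in its class, 118 steps computed alike, the median is 18% and eight of ten lie between 16% and 20%: this step lies at the lower edge of that span, within a point of its end.

Of these steps the half with a reaction energy of -76.2 kcal/mol or under has its saddle points at a median of 17%, the other half at 19%: in this class the bonds have come less far at the saddle points of the more downhill steps; this step is of the less downhill half.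

Three classes computed alike, in the order of their median reaction energies, each with that median and with the median of how far the bonds have come at its saddle points: this step's own class, 118 steps: -76.2 kcal/mol, 18%; 94 steps of the kind a six-electron ring closure of a dienylketene to a cyclohexa-2,4-dienone: -28.2 kcal/mol, 28%; 34 steps of the kind a [2+2] cycloreversion of a beta-lactam to an alkene and an isocyanate: +13.8 kcal/mol, 66%.

Within 2 points of the median of this step's class: there lie eight of ten or more of its steps, and so much a next step of the class has to allow for; less far the more downhill that next step is.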